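How far along its path does the saddle point lie when an amine borane passes two hydrogens to a carbonyl group, and does this step stand with the others of its kind?

Let us start with the bonds that have to be made and broken, as they stand in the reaction `Fc1ccccc1[NH2+:5][BH3-:4].C[CH:3]=[O:6]>>Fc1ccccc1[NH:5][BH2:4].C[CH2:3][OH:6]`. H5-O6 and H4-C3 form; H5-N5 and B4-H4 break. As drawn, from left to right, this step is a transfer of two hydrogens from an amine borane to a carbonyl group.

Now take the molecules one at a time, as drawn. The amine borane is `[BH3-:4][NH2+:5]c1ccccc1F`. Its nitrogen, N5, carries a formal plus charge and, besides B4, three substituents: H5, a second hydrogen and an aryl group. Its boron, B4, carries a formal minus charge and three hydrogens, H4 among them. The aryl group is a benzene ring of six carbons with one fluorine. That fluorine stands on the ring carbon next to the one bonded to N5.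

The partner is `C[CH:3]=[O:6]`, acetaldehyde. Its carbonyl carbon, C3, bears a methyl group and one hydrogen of its own, and it is doubly bonded to O6. O6 has no other substituent.

Now trace the two hydrogens that move. H4 starts on B4 and ends on C3. H5 starts on N5 and ends on O6. The carbonyl carbon therefore receives the hydrogen from boron, and the carbonyl oxygen receives the one from nitrogen. C3-O6 drops to a single bond.

On the right of the arrow stands `C[CH2:3][OH:6]`, ethanol, in which C3 carries the methyl group, its own hydrogen and the former H4, while O6 carries the former H5. Beside it stands `[BH2:4][NH:5]c1ccccc1F`. There N5 keeps the aryl group and one hydrogen, B4 keeps two hydrogens, and both formal charges are gone. B4-N5 is drawn as one line on both sides of the arrow. The fluorine and the methyl group stay where they are drawn on both sides. Four bonds form or break in this step, and they touch six atoms: H4, H5, B4, N5, C3 and O6.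

A bond's progress is the share made of its change in Wiberg bond order from end to end of the path; the energies, electronic, in the gas phase, at B3LYP-D3(BJ)/def2-SVP, count from the complex of the two partners. This step's barrier is 10.4 kcal/mol and its reaction energy -19.3 kcal/mol. At the saddle point H5-O6 measures 1.36 Å (bond order 0.30), H4-C3 measures 1.40 Å (bond order 0.41), H5-N5 measures 1.15 Å (bond order 0.59) and B4-H4 measures 1.36 Å (bond order 0.53). On the mean the four forming and breaking bonds have come 37% of their way at the saddle point; the 166 steps of its class computed alike show a median of 38%, eight of ten between 34% and 40%: this step lies inside that span. Halved at the median of their reaction energies, -16.4 kcal/mol, these steps show a median of 36% at the saddle points of the more downhill half and of 39% in the other half: in this class the bonds have come less far at the saddle points of the more downhill steps; this step is of the more downhill half. Three classes, computed alike and ordered by their median reaction energies, each with that median and, behind it, the median of how far the bonds have come at its saddle points: a 1,3-dipolar cycloaddition of an azomethine imine to an alkyne, 58 steps: -58.4 kcal/mol, 24%; this step's class, 166 steps: -16.4 kcal/mol, 38%; an electrocyclic ring opening of a cyclobutenone to a vinylketene, 701 steps: -1.1 kcal/mol, 59%. In this step's class the bonds have come within 4 points of the class's median in eight of ten or more of the steps: so much to allow for on a next step of the class; less far the more downhill that next step is.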